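In `COC1C[N:7]([CH3:6])[CH2:5]1>>CO[C@@H]1C[N+:7]([CH2-:6])=[CH:5]1.[H][H]` one bond forms, H5-H6, and two bonds break, C6-H6 and C5-H5; which other reactions change the same bonds, and what do they tell about the height of this barrier? The reactant `COC1C[N:7]([CH3:6])[CH2:5]1` is a four-membered ring of three carbons and one nitrogen. N7 carries the methyl carbon C6 outside the ring and is joined to the ring carbon C5 inside it. A methoxy group stands on the ring carbon next to C5. H6 sits on C6 and H5 on C5, so the two hydrogens that leave are separated by the chain C6, N7, C5. Their departure gives `[H][H]` and `CO[C@@H]1C[N+:7]([CH2-:6])=[CH:5]1`, drawn with a positive formal charge on N7, a negative one on C6, and a double bond between C5 and N7. The four-membered ring and the methoxy group are still there in the product as drawn. At the saddle point the reacting atoms H6, C6, N7, C5 and H5 close a ring of five atoms.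

How high is the climb to that ring? For the energies a convention is needed: unless something else is named, an energy here is an electronic energy at ωB97M-V/def2-TZVP on geometries from B3LYP-D3(BJ)/def2-SVP in the gas phase, and a barrier is counted from the minimum at the reactant end of the path. For this reaction the calculation finds a 74.8 kcal/mol barrier in electronic energy above the minimum at the reactant end of the path at ωB97M-V/def2-TZVP//B3LYP-D3(BJ)/def2-SVP in the gas phase. Where do the products lie? The two ends of the path are separated by a reaction energy of 60.0 kcal/mol in electronic energy between the minima at the two ends of the path at ωB97M-V/def2-TZVP//B3LYP-D3(BJ)/def2-SVP in the gas phase. As to the place of the summit on the path, the saddle point is late.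

What could have been said about this barrier from related reactions alone, with nothing known about the case itself? That asks for a definition of the class and for the set over which it is counted.

The members of the class share this much: H5-H6 forms, C6-H6 and C5-H5 break, and N7-C6 and C5-N7 change their bond order, from one reactant molecule, in the data set of Grambow, Pattanaik and Green, computed anew at B3LYP-D3(BJ)/def2-SVP. Nothing else is shared by rule. The numbers of the class are counted over 35 of the reactions of this class from the data set of Grambow, Pattanaik and Green that we have computed anew, each with a path of our own that joins its two ends.

The anchor taken from this set is a median barrier of the class of 89.1 kcal/mol in electronic energy above the minimum at the reactant end of the path. Beside it stands a median reaction energy of the class of 76.6 kcal/mol in electronic energy. How does the card fare for the azetidine at hand? In the comparison, the class card's estimate of 89.1 kcal/mol for the barrier in electronic energy above the minimum at the reactant end of the path at ωB97M-V/def2-TZVP//B3LYP-D3(BJ)/def2-SVP in the gas phase, made without this reaction, came out 14.3 kcal/mol too high. How reliable is such a reading across the set? The test by omission yields a mean absolute error of 5.1 kcal/mol for the card's own estimate of the barrier in electronic energy (the median of the other members), each member left out in turn, and for 49% of the members the left-out estimate lies within two kcal/mol of the calculated barrier.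

The same procedure can be asked for geometry. Which distances go with the three bonds at the summit? The class has a median H5-H6 length of 0.90 Å at the transition states of the class and a median C6-H6 length of 1.89 Å. For the new bond between the two hydrogens, the class card's estimate of 0.90 Å for H5-H6 at the transition state, made without this reaction, came out 0.03 Å too short. For the bond at the methyl carbon, the class card's estimate of 1.89 Å for C6-H6 at the transition state, made without this reaction, came out 0.16 Å too long. For the bond at the ring carbon, the class card's estimate of 1.72 Å for C5-H5 at the transition state, made without this reaction, came out 0.02 Å too long. The optimised saddle point of this reaction itself has H5-H6 at 0.93 Å and C6-H6 at 1.73 Å and C5-H5 at 1.70 Å at the transition state. How do the two breaking bonds stand to one another there? In the computed structure, C6-H6 at the transition state, 1.73 Å, and C5-H5, 1.70 Å, are about the same.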